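`[CH2:4]=[O+:5][O-:3].Fc1cccc([CH:9]=[CH2:7])c1`

Which bonds have to be made here, and which broken? Look for C4-C9 and O3-C7 in the reaction as drawn: `[CH2:4]=[O+:5][O-:3].Fc1cccc([CH:9]=[CH2:7])c1>>Fc1cccc([C@H:9]2[CH2:4][O:5][O:3][CH2:7]2)c1`. As drawn, from left to right, this step is a 1,3-dipolar cycloaddition of a carbonyl oxide to an alkene.

On the left, what do you have? The carbonyl oxide is a chain of three atoms: C4, a methylene carbon, is double-bonded to O5, which carries the positive charge, and O5 is bonded to O3, which carries the negative charge. Its partner is a styrene with a fluorine on the benzene ring, meta to the vinyl group; in that vinyl group, C9 stands on the ring, C7 is the terminal methylene carbon, and the two share a double bond. And on the right? You have one neutral molecule, a saturated five-membered ring of three carbons and two neighbouring oxygens, with the fluorophenyl group as its one substituent. Two bonds form: C4-C9 joins the methylene end of the carbonyl oxide to the aryl-bearing alkene carbon, and O3-C7 joins the terminal oxygen to the terminal alkene carbon. What is gone? C4-O5 drops to a single bond and C9-C7 drops to a single bond. C4 and C7 each carry two hydrogens, C9 one hydrogen and the aryl group.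

The energies are electronic, in the gas phase; each reaction energy is taken between the separate, relaxed molecules of the two sides; only the level of the energy changes: the geometries are those of B3LYP-D3(BJ)/def2-SVP. The reaction energy of this step is -64.6 kcal/mol at B3LYP-D3(BJ)/def2-SVP, -68.9 kcal/mol at ωB97M-V/def2-TZVP: a shift of -4.3 kcal/mol. Among the 241 steps counted for this class, the shift has its median at -4.2 kcal/mol; -5.1 kcal/mol to -3.0 kcal/mol holds eight of ten; this step, one of those counted, lies inside that span. With a further step of this class in hand, take 4.2 kcal/mol off the value at B3LYP-D3(BJ)/def2-SVP, and the result estimates its reaction energy at ωB97M-V/def2-TZVP, usually to within 1.2 kcal/mol (how far the span above reaches from its median); the margin tells how well the one level can stand in for the other in this class, not how accurate either is. Applied to this step, the rule turns -64.6 kcal/mol into -68.8 kcal/mol (less 4.2 kcal/mol); the value computed at ωB97M-V/def2-TZVP is -68.9 kcal/mol, a gap of 0.1 kcal/mol, inside the margin.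

How often such an estimate holds was counted on some computed cases of the class; for further cases it may hold less often.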